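Start at the thiazole end of `c1cc[c:5](c(C(Nc2nccs2)=O)n1)[NH:2][C:3](=[O:4])C1CCCCC=1`, case A. The thiazole ring carries an amide nitrogen, and that amide's carbonyl sits on a pyridine ring, at the carbon beside the ring nitrogen. The next ring carbon, C5, holds N2, which bears H2 and the acyl carbon C3. C3 carries O4 and a cyclohexene ring, attached through an alkene carbon.

Now start at the fused end of `c1(c(ccc[c:8]1[NH:9][C:7]([C@H](CC(C)C)NS(c1cc2c(oc(n2C)=O)cc1)(=O)=O)=[O:10])C)C`, case B. A benzene ring is fused to a five-membered ring with a ring carbonyl and a methylated nitrogen. A sulfonyl group on the benzene ring leads through a nitrogen to a stereocentre carrying an isobutyl group, and from there to C7, which holds O10 and N9. N9 bears H9 and C8, a carbon of a second benzene ring with a pair of adjacent methyl groups, the first of them on the carbon beside C8.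

In each the step is a rotation around the bond from carbon to nitrogen in an N-aryl amide. Both moving parts contain a carbonyl carbon, its oxygen, a nitrogen with one hydrogen, and an aromatic carbon on that nitrogen. They differ in their neighbours: C3 carries an alkene carbon and C7 a saturated carbon bearing a sulfonamide nitrogen, while C5 lies in a pyridine ring beside a carbonyl-bearing carbon and C8 lies in a benzene ring beside a methyl-bearing carbon.

The energies and structures were produced by a neural network potential named OrbMol v2. C5 and H2 of case A trade places: C5 is on the side of O4 in the first minimum, H2 in the second minimum. C3-N2 of case A goes from 1.38 Å in the first minimum to 1.44 Å at the saddle point and to 1.39 Å in the second minimum. Barriers count from the starting form, in gas-phase electronic energy. The rotation demands a climb of 15.8 kcal/mol to the saddle point for case A. A single starting conformer stands behind each barrier. Counted from the start, the final form of case A is 8.4 kcal/mol higher. The potential approximates ωB97M-V/def2-TZVPD.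

The side of O10 of case B is held by C8 in the first minimum and by H9 in the second minimum. In the first minimum C7-N9 of case B is 1.36 Å, at the saddle point 1.43 Å, in the second minimum 1.36 Å. C8-N9 of case B turns as well on the way. The rotation passes through a saddle point 22.3 kcal/mol above the start for case B. Each molecule has one computed transition state here, and more may exist. Counted from the start, the final form of case B is 5.1 kcal/mol higher. Case B has the higher barrier, 6.5 kcal/mol above that of case A. Compare the drawings again: a cyclohexene ring on the carbonyl of one, a sulfonamide chain on the carbonyl of the other. These are different molecules, so a gap in barrier need not come from the axis alone.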